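`OC[C@H:5]([CH2:3][CH:2]=[CH2:6])[CH:8]=[CH2:7]>>OC/[CH:5]=[CH:8]/[CH2:7][CH2:6][CH:2]=[CH2:3]`

`c1ccc(O[C@H:5]([CH2:3][CH:2]=[CH2:6])[CH:8]=[CH2:7])cc1>>c1ccc(O/[CH:5]=[CH:8]/[CH2:7][CH2:6][CH:2]=[CH2:3])cc1`

One class holds both reactions shown: taken from left to right as drawn, either one is a Cope rearrangement.

The hydroxymethyl member and the phenoxy member have the same six labelled carbons, and the same changes among them. On the left-hand side of each reaction these carbons form an open chain in the order C6, C2, C3, C5, C8, C7. Its ends, C6 and C7, are methylene carbons, its double bonds are C6-C2 and C8-C7, and C5 is a stereocentre. On the right-hand side the chain runs C3, C2, C6, C7, C8, C5, with C3 as a methylene end and C5 as the other end, which is no longer a stereocentre. The right-hand side has a bond that the left-hand side lacks: C6-C7 forms between the two former ends. C3-C5 breaks. C2-C3 and C5-C8 rise to double bonds, and C6-C2 and C8-C7 drop to single bonds.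

The one group that is changed stands on C5. The hydroxymethyl member carries there a hydroxymethyl group, bonded through its carbon; the phenoxy member carries a phenoxy group, bonded through its oxygen. On each side, then, the group stands directly on an atom whose bonds change: on the left-hand side on the carbon that holds C3-C5, on the right-hand side on a carbon of the C5-C8 double bond.

At neither level is a structure relaxed again: reactants and products stand as optimised at B3LYP-D3(BJ)/def2-SVP; only the level changes; the reaction energies stay electronic and in the gas phase; a difference of 1.0 kcal/mol or less is too close to call; above that, the lower reaction energy is the more negative or less positive one; either member's reaction energy is a difference between the reactant and the product, each at its lowest located minimum: right-hand side less left-hand side.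

For the reaction energy at B3LYP-D3(BJ)/def2-SVP the calculation returns -0.5 kcal/mol for the hydroxymethyl member and -2.4 kcal/mol for the phenoxy member; the difference comes to 1.9 kcal/mol, and the lower value belongs to the phenoxy member.

The hydroxymethyl member has a reaction energy of 0.6 kcal/mol at ωB97M-V/def2-TZVP, the phenoxy member one of -1.2 kcal/mol, so that the phenoxy member lies 1.8 kcal/mol lower.

On paper, the phenoxy member's reaction forwards and the hydroxymethyl member's backwards add up to an exchange, whose energy is the phenoxy member's reaction energy less the hydroxymethyl member's.

On going from B3LYP-D3(BJ)/def2-SVP to ωB97M-V/def2-TZVP the reaction energy of the hydroxymethyl member shifts by +1.1 kcal/mol, the one of the phenoxy member by +1.2 kcal/mol; the difference was -1.9 kcal/mol and becomes -1.8 kcal/mol: a change of 0.1 kcal/mol.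

For 249 pairs from 192 reactions of the class, a reaction energy shifts by 1.7 kcal/mol in the median, a difference by 0.7 kcal/mol (sizes only); eight in ten differences change by 1.3 kcal/mol at most; 184 pairs can be ranked at B3LYP-D3(BJ)/def2-SVP, and at ωB97M-V/def2-TZVP the ranking is unchanged in 155, reversed in none and lost, as too close, in 29; this pair was itself counted.

Given a further pair from this class, take the difference at ωB97M-V/def2-TZVP to be its value at B3LYP-D3(BJ)/def2-SVP: within 1.3 kcal/mol of that value eight times out of ten; in 155 of the 184 ranked pairs the lower member stays the same; single reaction energies are shifted at least twice as much, 1.7 kcal/mol against 0.7 kcal/mol in the median; whether either level is right in itself, these counts do not say.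

For this pair the rule is off by 0.1 kcal/mol, a miss within the 1.3 kcal/mol that covers eight pairs in ten; the phenoxy member stays the lower member, at B3LYP-D3(BJ)/def2-SVP and at ωB97M-V/def2-TZVP.

How often such an estimate holds was counted on some computed cases of the class; for further cases it may hold less often.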